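Same in both reactions: the alkyne `C[C:9]#[C:2]C(F)F`, with a methyl group on C9 and a difluoromethyl group on C2, and the way the other partner adds across it, drawn here for the propyl member: `CCC[C:5]#[N+:4][S-:3].C[C:9]#[C:2]C(F)F>>CCC[c:5]1[n:4][s:3][c:9](C)[c:2]1C(F)F`. Two bonds form, C5-C2 and S3-C9. Each product carries a five-membered ring. C5-N4 and C2-C9 are drawn triple in the reactants, and both end up as ring bonds.

The one change is the group on C5: propyl in `CCC[C:5]#[N+:4][S-:3]`, phenyl in `[S-:3][N+:4]#[C:5]c1ccccc1`. C5 is one end of the new bond C5-C2, so the varied group stands directly on a reacting atom. S3, the reacting atom at the other end of the chain, is joined to C5 through N4.

Open questions for later me. How does the barrier respond to the swap? Does the bond at C5 come along at a different pace from the one at S3? Where does charge sit at the saddle point, and where does each reaction end?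

Barrier next. For all the energies, here the level is ωB97M-V/def2-TZVP//B3LYP-D3(BJ)/def2-SVP in the gas phase, energies are told in electronic energy and a barrier is measured from the complex of the two partners, save where something else is named. In the calculation, going from the phenyl member to the propyl member lowers the barrier in electronic energy above the complex of the two partners at ωB97M-V/def2-TZVP//B3LYP-D3(BJ)/def2-SVP in the gas phase by 1.6 kcal/mol, from 17.6 kcal/mol to 16.0 kcal/mol.

Now each transition state, one member at a time. Charges and bond progress need their convention: the charges are IAO charges and the bond orders are of Wiberg's kind, in the IAO basis, at B3LYP-D3(BJ)/def2-SVP. The bond to ask about is C5-C2, with the changed group on its carbon, and then S3-C9. How far has each come in the phenyl member? S3-C9 and C5-C2 are about equally far along at the transition state of the phenyl member. And in the other member? At the transition state of the propyl member, S3-C9 and C5-C2 are about equally far along. Setting the two members side by side, the two members are about the same in the C5-C2 distance, the S3-C9 distance, the charge on C2 and the charge on C9, all at the transition state. As for the place on the path, the transition state is early in both members.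

Charges on the chain are still open. C5 carries the changed group: the phenyl member has 0.12 e on C5 at the transition state of the phenyl member, and the propyl member has 0.14 e on C5 at the transition state of the propyl member. At the sulfur end of the chain, the charge on S3 at the transition state of the phenyl member, 0.03 e, is more positive than that at the transition state of the propyl member, 0.00 e.

Where does the step end? The reaction energy in electronic energy between the minima at the two ends of the path at ωB97M-V/def2-TZVP//B3LYP-D3(BJ)/def2-SVP in the gas phase for the propyl member, -78.1 kcal/mol, is higher than that for the phenyl member, -79.9 kcal/mol.

One last look at the barrier, this time from the geometry step alone. There the calculation has a barrier of 15.7 kcal/mol in electronic energy above the complex of the two partners at B3LYP-D3(BJ)/def2-SVP in the gas phase for the phenyl member. Next to it stands a barrier of 13.5 kcal/mol in electronic energy above the complex of the two partners at B3LYP-D3(BJ)/def2-SVP in the gas phase for the propyl member.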